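Notes on this one, starting with what sits where in `C[C@H:3]1[CH:2]=[C:7](OC(F)(F)F)[CH2:6][S:4]1(=O)=O`. The methyl group is on C3, which also carries one hydrogen and is the drawn stereocentre. C2, next to C3, has a hydrogen and no other group. The trifluoromethoxy group is on C7, bonded through its oxygen, and C7 is a double-bond carbon, joined to C2 on one side and to C6 on the other. C6 is a methylene carbon with two hydrogens and no other group. S4 carries two oxo oxygens and is bonded to C3 and C6. The ring as drawn has five atoms, with one double bond in it.

The whole change, as drawn: `C[C@H:3]1[CH:2]=[C:7](OC(F)(F)F)[CH2:6][S:4]1(=O)=O>>C/[CH:3]=[CH:2]/[C:7](OC(F)(F)F)=[CH2:6].O=[S:4]=O`. C3-S4 and C6-S4 both break, and S4 leaves with its two oxygens as sulfur dioxide, `O=S=O`. The four ring carbons stay linked in the same sequence, C3 to C2 to C7 to C6. Along that chain, C3-C2 rises to a double bond, C7-C6 rises to a double bond, and C2-C7 drops to a single bond. The ring is gone, and what remains is the open-chain diene `C=C(/C=C/C)OC(F)(F)F`.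

Where everything ends up: the methyl group stays on C3, now a double-bond carbon at one end of the diene. C3 has no stereocentre in the product, so the drawn stereocentre is gone, and the double bond at C3 is drawn in the E form. C2 keeps its hydrogen and is an inner carbon of the diene. The trifluoromethoxy group stays on C7, the other inner carbon, so it sits on a double-bond carbon in both structures; its double-bond partner is C2 in the reactant and C6 in the product. C6 keeps its two hydrogens and is the methylene end of the diene.

36 reactions that we have computed ourselves make up a card of this reaction's class: each, as drawn, a cheletropic loss of sulfur dioxide from a 3-sulfolene to a diene, each with a path that joins its two ends; all of them are computed here along the path that forms the new stereogenic double bond in the (E) form, start from a 3-sulfolene with groups at position 2 or 5 and at position 3 or 4, and vary in the group on a double-bond carbon of 3-sulfolene, with a fixed methyl group on the saturated ring carbon on the far side of the double bond. Energies are electronic energies at ωB97M-V/def2-TZVP//B3LYP-D3(BJ)/def2-SVP in the gas phase; a barrier counts from the minimum at the reactant end of the path. On the card the middle eight tenths of the barriers run from 31.3 kcal/mol to 33.3 kcal/mol, around a median of 32.4 kcal/mol. The card's test on itself: each member is left out in turn and given the median of the others; the mean absolute error is 0.7 kcal/mol, and 97% of the estimates lie within two kcal/mol. Made without this reaction, the estimate is 32.5 kcal/mol. The barrier from the calculation itself is 31.7 kcal/mol. That lies inside the span of the card's middle eight tenths. At 0.8 kcal/mol too high, the estimate's miss is about as large as the card's mean error of 0.7 kcal/mol. At the saddle point, for C3-S4 eight of ten of the card's reactions have 2.42 Å to 2.48 Å, the card estimates 2.46 Å, and the calculation gives 2.42 Å; for C6-S4 eight of ten of the card's reactions have 2.10 Å to 2.20 Å, the card estimates 2.14 Å, and the calculation gives 2.19 Å. The saddle point is central, judged by how far the bond changes have come.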